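Take the two molecules as drawn and see what sits on the reacting atoms: `[CH3:9][OH:7].Clc1cccc(C[CH:6]=[O:3])c1>>[CH2:9]=[O:7].Clc1cccc(C[CH2:6][OH:3])c1`. The step drawn here, read from left to right, is an uncatalysed transfer of two hydrogens from an alcohol to a carbonyl group. What is the alcohol? It is methanol, `[CH3:9][OH:7]`: C9 carries O7 and three hydrogens, H9 among them, and O7 carries H7. And the carbonyl partner? It is an aldehyde, `[O:3]=[CH:6]Cc1cccc(Cl)c1`: C6 is double-bonded to O3, carries one hydrogen and is joined to a methylene group. That methylene group links C6 to a benzene ring, and a chlorine atom stands meta to it on the ring. Which bonds change? H9-C9 breaks and H9-C6 forms. O7-H7 breaks and H7-O3 forms. C9-O7 rises to a double bond, and C6-O3 drops to a single bond. What is new on the right? C9 and O7 now make up formaldehyde, `[CH2:9]=[O:7]`. The other product is `[OH:3][CH2:6]Cc1cccc(Cl)c1`, a primary alcohol whose C6 bears the former H9 and whose O3 bears the former H7. The two barriers are taken from the separated molecules; one level serves throughout, B3LYP-D3(BJ)/def2-SVP in the gas phase, for geometries and harmonic frequencies too; in this class two molecules meet at the saddle point. Vibrations keep half a quantum each even at absolute zero: the zero-point energy; its change on the way to the saddle point goes into the barrier. The electronic barrier of this step, 19.6 kcal/mol, becomes 17.5 kcal/mol with zero-point energy: the correction amounts to -2.1 kcal/mol. In the 131 steps counted for this class the median correction is -2.4 kcal/mol, four in five from -2.9 kcal/mol to -2.0 kcal/mol; this step's correction lies inside that range. The rule to carry over: electronic barrier less 2.4 kcal/mol gives the barrier with zero-point energy, within 0.5 kcal/mol for at least four in five counted steps. The rule's answer for this step is 17.2 kcal/mol, the calculated barrier 17.5 kcal/mol; they part by 0.3 kcal/mol: inside the margin. This step's electronic barrier is better taken from ωB97M-V/def2-TZVP, which on the same geometries gives 29.5 kcal/mol.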